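Notes to self, groups on the reacting atoms straight off the drawing: `C[C:7](=O)[NH:6][C:2](O)=[C:5](C)C>>[H]/[N:6]=[C:2](\O)[C:5](C)(C)[C:7](C)=O`. What is called its class here: steps of two public data sets, computed anew, whose bonds form, break and change in order between the same elements and in the same pattern as this one's.

One neutral open-chain molecule on the left, one on the right; no formal charge and no ring is drawn on either side. N6 carries one hydrogen and stands between two carbons, C7 and C2. C7 is the carbonyl carbon of an acetyl group, so it bears a methyl group and a doubly bonded oxygen. C2 bears a hydroxyl group and is double-bonded to C5, which makes the left-hand molecule an enol with N6 on its oxygen-bearing carbon. C5 carries two methyl groups and no hydrogen. C7 and C5 are unbonded in the reactant; they are joined through N6 and C2.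

In this step the C7-C5 bond forms and the N6-C7 bond breaks. N6-C2 rises to a double bond, and C2-C5 drops to a single bond. So one bond forms, one breaks, and the acetyl group passes from N6 to C5 with its methyl group and its oxygen still on C7. At the saddle point the reacting atoms form a ring of four atoms: C7, N6, C2 and C5. No hydrogen changes place in this step, and the hydroxyl group stays on C2.

New in the product: C5 is a quaternary carbon bearing two methyl groups, C2 and the acetyl group, which is now a ketone on that carbon, and N6 is the imine nitrogen of an imidic acid, with its hydrogen and C2 as its two neighbours.

Counted from the minimum at the reactant end of the path: electronic energies, gas phase, geometries from B3LYP-D3(BJ)/def2-SVP throughout. At B3LYP/def2-SVP this step's barrier is 50.4 kcal/mol, at B3LYP-D3(BJ)/def2-SVP 49.3 kcal/mol: a move by -1.1 kcal/mol. Over 196 steps of the class, computed alike, that change has a median of -0.1 kcal/mol; its middle eight tenths run from -1.3 kcal/mol to +0.7 kcal/mol: this step lies inside that span. The class's median move, -0.1 kcal/mol, is small: what counts on a next step of this class computed alike is the allowance: the barrier at B3LYP/def2-SVP with the median added came within 1.2 kcal/mol of the barrier at B3LYP-D3(BJ)/def2-SVP in eight of ten or more of these steps. This step's own sum, 50.3 kcal/mol, misses its barrier at B3LYP-D3(BJ)/def2-SVP by 1.0 kcal/mol: within the allowance; taken as it is, the barrier at B3LYP/def2-SVP misses that at B3LYP-D3(BJ)/def2-SVP by 1.1 kcal/mol; this step is one of the 196 steps counted.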